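The groups on the reacting atoms can be read from `[CH:5]#[N+:9][CH2-:8].C[Si](C)(C)CC[C:7]#[CH:2]>>C[Si](C)(C)CC[C:7]1=[CH:2][CH:5]=[N:9][CH2:8]1`. C7 carries a two-carbon chain that ends in the trimethylsilyl group, and C2, its partner in the triple bond, carries one hydrogen. In the other molecule C5 carries one hydrogen and is triply bonded to N9, which bears the formal positive charge. N9 also holds C8, a methylene end with the formal negative charge. The bonds C5-C2 and C8-C7 form, and a five-membered ring closes. As drawn, from left to right, this step is a 1,3-dipolar cycloaddition of a nitrile ylide to an alkyne.

What should one expect from these structures? The forecaster judged the silyl group too distant to matter. The forecaster reasoned that the nitrile ylide is a very high-lying dipole with a small orbital gap to the alkyne. It reasoned that the barrier should therefore be low. The forecaster thought the alkyl group on C7 would raise it a little. The forecaster reasoned that two pi bonds would give way to two sigma bonds and that the high-energy dipole would be consumed. It expected these changes to give a large driving force.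

How high is the barrier in the calculation? Barriers are counted from the separated molecules; unless something else is named they are given in electronic energy, in the gas phase, at ωB97M-V/def2-TZVP//B3LYP-D3(BJ)/def2-SVP. The calculation finds a 10.3 kcal/mol barrier in electronic energy above the separated molecules at ωB97M-V/def2-TZVP//B3LYP-D3(BJ)/def2-SVP in the gas phase. The blind forecast of 7.0 kcal/mol for the barrier in electronic energy above the separated molecules at ωB97M-V/def2-TZVP//B3LYP-D3(BJ)/def2-SVP in the gas phase came out 3.3 kcal/mol too low.

What do the other kinds of energy make of the same saddle point? Zero-point energy is the vibrational energy that every molecule keeps in its lowest quantum state. With that term included, the step has an 11.3 kcal/mol barrier in electronic energy with zero-point energy above the separated molecules at ωB97M-V/def2-TZVP//B3LYP-D3(BJ)/def2-SVP in the gas phase. Enthalpy comes next, with a 10.9 kcal/mol barrier in enthalpy above the separated molecules at ωB97M-V/def2-TZVP//B3LYP-D3(BJ)/def2-SVP in the gas phase. Free energy brings a 22.3 kcal/mol barrier in free energy (harmonic, 1 atm) above the separated molecules at ωB97M-V/def2-TZVP//B3LYP-D3(BJ)/def2-SVP in the gas phase. A separate treatment of the low modes brings a 23.2 kcal/mol barrier in free energy (low modes after Grimme, 1 atm) above the separated molecules at ωB97M-V/def2-TZVP//B3LYP-D3(BJ)/def2-SVP in the gas phase. The other standard state then gives a 20.4 kcal/mol barrier in free energy (harmonic, 1 M) above the separated molecules at ωB97M-V/def2-TZVP//B3LYP-D3(BJ)/def2-SVP in the gas phase. With the low modes treated as well, the figure is a 21.3 kcal/mol barrier in free energy (low modes after Grimme, 1 M) above the separated molecules at ωB97M-V/def2-TZVP//B3LYP-D3(BJ)/def2-SVP in the gas phase.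

From where is the count made? The separated molecules are one starting point, and the complex at the reactant end of the path is the other. Counted from that complex, the step has a 13.4 kcal/mol barrier in electronic energy above the complex of the two partners at ωB97M-V/def2-TZVP//B3LYP-D3(BJ)/def2-SVP in the gas phase. The same starting point gives a 17.3 kcal/mol barrier in free energy (harmonic, 1 atm) above the complex of the two partners at ωB97M-V/def2-TZVP//B3LYP-D3(BJ)/def2-SVP in the gas phase.

How far apart do the two zeros lie? Counted from the complex of the two partners the barrier in electronic energy at B3LYP-D3(BJ)/def2-SVP in the gas phase is 3.7 kcal/mol higher than counted from the separated molecules. The depth of the complex is no sharp number here: in a double-zeta basis close partners borrow each other's basis functions, and that lowers both the complex and the transition state by a few kcal/mol against the separated molecules.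

Where does the step lead? It leads to the five-membered ring of `C[Si](C)(C)CCC1=CC=NC1`. The path shows a -92.2 kcal/mol reaction energy in electronic energy between the minima at the two ends of the path at ωB97M-V/def2-TZVP//B3LYP-D3(BJ)/def2-SVP in the gas phase. The geometry level shows a -88.8 kcal/mol reaction energy in electronic energy between the minima at the two ends of the path at B3LYP-D3(BJ)/def2-SVP in the gas phase. The two sides show a -95.9 kcal/mol reaction energy in electronic energy between the separate, relaxed molecules of the two sides at ωB97M-V/def2-TZVP//B3LYP-D3(BJ)/def2-SVP in the gas phase. The blind forecast of -66.0 kcal/mol for the reaction energy in electronic energy between the separate, relaxed molecules of the two sides at ωB97M-V/def2-TZVP//B3LYP-D3(BJ)/def2-SVP in the gas phase came out 29.9 kcal/mol too high.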